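`C[Si](C)(C)[C:8](=[O:7])[CH:10]=[C:3]=[O:9].C[C:1]#[CH:4]>>C[Si](C)(C)[c:8]1[o:7][cH:4][c:1](C)[c:3](=[O:9])[cH:10]1`

`C[Si](C)(C)[C:8](=[O:7])[CH:10]=[C:3]=[O:9].CO[C:1]#[CH:4]>>CO[c:1]1[c:3](=[O:9])[cH:10][c:8]([Si](C)(C)C)[o:7][cH:4]1`

One class holds both reactions shown: taken from left to right as drawn, either one is a [4+2] cycloaddition of an alpha-oxoketene with an alkyne to a 4H-pyran-4-one.

One group is swapped between the two reactions: in the methyl member C1 of the alkyne carries a methyl group, in the methoxy member a methoxy group, bonded to C1 through its oxygen. Left-hand side, for both members: two separate molecules, the alpha-oxoketene with its trimethylsilyl group on C8, and the alkyne, with C1 triply bonded to C4, a carbon bearing one hydrogen. Right-hand side: one molecule. It contains a six-membered ring with one oxygen among its ring atoms. Two bonds form in each member, O7-C4 and C3-C1, and they close that ring, which reads O7, C4, C1, C3, C10, C8 going around. Every pair of atoms bonded on the left stays bonded on the right, but the bond orders as drawn change: O7-C8 drops to a single bond, C10-C3 drops to a single bond, C4-C1 drops to a double bond, and C8-C10 rises to a double bond. Note for later: the swapped group sits directly on an atom whose bonds change. C1 is an alkyne carbon on the left and, on the right, a ring carbon bonded to both C3 and C4.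

For both members the reaction energy is taken between the separate, relaxed molecules of the two sides, right-hand side less left-hand side; which member has the lower, that is the more negative, reaction energy is said only for differences above 1.0 kcal/mol; the four numbers rest on the structures optimised at B3LYP-D3(BJ)/def2-SVP, on which the harmonic frequencies are computed at the same level; what is compared throughout is the reaction energy at B3LYP-D3(BJ)/def2-SVP in the gas phase; in the zero-point-corrected energy each molecule's electronic energy is raised by the zero-point energy of its harmonic vibrations.

In electronic energy, -66.7 kcal/mol is computed as the reaction energy of the methyl member, -70.6 kcal/mol as that of the methoxy member; the difference comes to 3.9 kcal/mol, and the lower value belongs to the methoxy member.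

In the zero-point-corrected energy the reaction energy of the methyl member is -60.8 kcal/mol and that of the methoxy member -64.8 kcal/mol; the two differ by 4.0 kcal/mol, with the methoxy member the lower.

On paper, the methoxy member's reaction forwards and the methyl member's backwards add up to an exchange, whose energy is the methoxy member's reaction energy less the methyl member's.

The shifts from electronic energy to the zero-point-corrected energy are +5.9 kcal/mol (the methyl member) and +5.8 kcal/mol (the methoxy member); the difference reads -3.9 kcal/mol in electronic energy and -4.0 kcal/mol in the zero-point-corrected energy and so changes by 0.1 kcal/mol.

For 335 counted pairs from 231 reactions of the class, signs aside, the median is 5.6 kcal/mol for a reaction energy's shift and 0.1 kcal/mol for a difference's change, and 0.3 kcal/mol bounds the change in eight pairs out of ten; for the 218 pairs that can be ranked in electronic energy, the ranking in the zero-point-corrected energy is the same in 215, reversed in none and too close to call in 3; the pairs counted for the class include this pair.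

If a pair is a new one of this class, take the difference in the zero-point-corrected energy to be its value in electronic energy: within 0.3 kcal/mol of that value eight times out of ten; the ranking is kept in 215 of 218 ranked pairs; single reaction energies are shifted at least twice as much, 5.6 kcal/mol against 0.1 kcal/mol in the median; the counts compare one setting with the other and give no verdict on the harmonic treatment.

In this pair the difference changes by 0.1 kcal/mol, within the rule's 0.3 kcal/mol; and the methoxy member keeps the lower reaction energy from electronic energy to the zero-point-corrected energy.

How often such an estimate holds was counted on some computed cases of the class; for further cases it may hold less often.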